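`O=c1o[cH:8][cH:3][cH:4][cH:2]1.CCS[CH:7]=[CH2:1]>>CCS[C@@H:7]1[C@H:2]2C(=O)O[C@H:8]([CH:3]=[CH:4]2)[CH2:1]1`

`O=c1o[cH:8][cH:3][cH:4][cH:2]1.Cc1ccc([CH:7]=[CH2:1])cc1>>Cc1ccc([C@H:7]2[C@@H:2]3C(=O)O[C@@H:8]([CH:3]=[CH:4]3)[CH2:1]2)cc1`

Taken from left to right as drawn, each of the two reactions is a Diels-Alder reaction of a 2-pyrone with an alkene.

One thing differs between the two drawings: the group on C7, ethylthio in the ethylthio member and 4-methylphenyl in the 4-methylphenyl member. On the left-hand side of each reaction stand two separate molecules: the pyrone, a ring of the carbonyl carbon, the ring oxygen, C8, C3, C4 and C2, and an alkene with its double bond between C7 and C1, where C1 is the methylene end. On the right-hand side stands one molecule, a bridged bicycle. It has two bonds that the left-hand side lacks: C2-C7 forms and C8-C1 forms. Three double bonds of the left-hand side are gone: C2-C4 drops to a single bond, C3-C8 drops to a single bond, and C7-C1 drops to a single bond. C4-C3 rises to a double bond. C2 and C8 are now the bridgeheads, joined by three two-atom bridges: C4-C3, C7-C1, and the carbonyl carbon with the ring oxygen. The changed group stands directly on C7, an atom whose bonds change: on the left-hand side on an alkene carbon, on the right-hand side on a ring carbon bonded to C2 and C1. In the ethylthio member sulfur is the atom attached to C7, with the ethyl further off. In the 4-methylphenyl member a benzene ring carbon is attached to C7, with the methyl at the para position, further off.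

Either member's reaction energy is a difference between the separate, relaxed molecules of the two sides: right-hand side less left-hand side; lower means further towards the negative; at 1.0 kcal/mol or less apart, two reaction energies are too close to call; what is compared throughout is the electronic reaction energy at B3LYP-D3(BJ)/def2-SVP; structures are not part of the comparison: reactants and products are the gas-phase ones in both media.

For the reaction energy in the gas phase the calculation returns -25.5 kcal/mol for the ethylthio member and -23.3 kcal/mol for the 4-methylphenyl member, so that the ethylthio member lies 2.2 kcal/mol lower.

In a conductor-like polarizable continuum model of toluene the reaction energy of the ethylthio member is -25.3 kcal/mol and that of the 4-methylphenyl member -22.8 kcal/mol, so that the ethylthio member lies 2.5 kcal/mol lower.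

Subtracting the ethylthio member's reaction energy from the 4-methylphenyl member's gives the energy of a formal exchange: the 4-methylphenyl member's reaction forwards, the ethylthio member's backwards.

Between the gas phase and the conductor-like model of toluene the shifts in reaction energy are +0.2 kcal/mol for the ethylthio member, +0.5 kcal/mol for the 4-methylphenyl member: the difference goes from +2.2 kcal/mol to +2.5 kcal/mol, a change of 0.3 kcal/mol.

For this class the count runs over 168 pairs, which draw on 123 reactions: the median shift of a reaction energy is 0.5 kcal/mol in size, the median change of a difference 0.2 kcal/mol; eight in ten differences change by 0.4 kcal/mol or less; a lower member is named in the gas phase in 118 pairs; in the conductor-like model of toluene that member stays lower in 115, gives way in none, and the call is too close in 3; the pairs counted for the class include this pair.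

For a pair of the class that was not counted, no correction is applied: the difference in the gas phase is taken over in the conductor-like model of toluene, and eight times out of ten that misses by 0.4 kcal/mol or less; in 115 of the 118 ranked pairs the lower member stays the same; one reaction energy alone shifts by 0.5 kcal/mol in the median, at least double the 0.2 kcal/mol of a difference; agreement between the two settings is counted; the accuracy of the continuum model is a separate matter.

Carried over unchanged, this pair's difference would be off by 0.3 kcal/mol, within the 0.4 kcal/mol allowed; the ranking is the same both times: the ethylthio member lies lower in the gas phase and in the conductor-like model of toluene.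

How often such an estimate holds was counted on some computed cases of the class; for further cases it may hold less often.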